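Start with the drawing of the methyl case, `Clc1ccccc1[C:3]#[N+:4][O-:2].C[C:6]#[CH:5]>>C[c:6]1[c:3](-c2ccccc2Cl)[n:4][o:2][cH:5]1`. On one side stands `[O-:2][N+:4]#[C:3]c1ccccc1Cl`, with a chlorinated benzene ring on C3 and, along the chain C3, N4, O2, a positive formal charge on N4 and a negative one on O2. On the other side stands `[CH:5]#[C:6]C`, whose triple bond joins C5, which carries a hydrogen, to C6, which carries the methyl group. The second case is `Clc1ccccc1[C:3]#[N+:4][O-:2].FC(F)(F)[C:6]#[CH:5]>>FC(F)(F)[c:6]1[c:3](-c2ccccc2Cl)[n:4][o:2][cH:5]1`: the one change is a trifluoromethyl group in that same place on C6.

Two bonds form, C3-C6 and O2-C5, and the product holds a ring of five atoms. The varied group sits directly on C6, an atom that gains a bond, and next to C5, the atom that gains the other one.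

What does this one change on C6 do to the barrier? Here the level is ωB97M-V/def2-TZVP//B3LYP-D3(BJ)/def2-SVP in the gas phase, energies are told in electronic energy and a barrier is measured from the separated molecules, save where something else is named. Across the pair, going from the trifluoromethyl member to the methyl member raises the barrier in electronic energy above the separated molecules at ωB97M-V/def2-TZVP//B3LYP-D3(BJ)/def2-SVP in the gas phase by 5.8 kcal/mol, from 10.5 kcal/mol to 16.3 kcal/mol.

Now the transition state of each member, with the reacting atoms in a ring of five. The changed group stands on C6. The bond to ask about now is C3-C6. How long is it in each member? C3-C6 at the transition state of the methyl member, 2.24 Å, is shorter than that bond at the transition state of the trifluoromethyl member, 2.28 Å.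

The next question moves one atom along the triple bond, to C5 and its new bond to O2. What length does O2-C5 show? O2-C5 at the transition state of the methyl member, 2.27 Å, is longer than that bond at the transition state of the trifluoromethyl member, 2.21 Å.

Lengths are one view of a forming bond, and bond orders are another: bond orders are Wiberg bond orders in the IAO basis, at B3LYP-D3(BJ)/def2-SVP. On that scale, how evenly do the two new bonds come in each member? At the transition state of the methyl member, C3-C6 and O2-C5 are about equally far along. Turning to the other member, O2-C5 and C3-C6 are about equally far along at the transition state of the trifluoromethyl member. Between the members, the two members are about the same in the share of its change in bond order that C3-C6 has made and the share of its change in bond order that O2-C5 has made, all at the transition state.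

Toward which end of the path does the saddle point lie? The transition state is early in both members.

Where does each step end, once the five-membered ring is closed? The reaction energy in electronic energy between the separate, relaxed molecules of the two sides at ωB97M-V/def2-TZVP//B3LYP-D3(BJ)/def2-SVP in the gas phase for the methyl member, -81.2 kcal/mol, is higher than that for the trifluoromethyl member, -87.2 kcal/mol.

Set beside the first pair of barriers stands a second pair: the barrier in electronic energy above the separated molecules at B3LYP-D3(BJ)/def2-SVP in the gas phase for the trifluoromethyl member, 6.7 kcal/mol, is lower than that for the methyl member, 12.1 kcal/mol.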